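In `C1CC[S:2]C1.C[C:8](=[O:4])[O:7][OH:9]>>C1CC[S:2](=[O:9])C1.C[C:8]([OH:4])=[O:7]` the bonds to make are S2-O9 and H9-O4, and the bonds to break are O9-H9 and O9-O7. The step drawn here, read from left to right, is an oxidation of a sulfide or thiophene at sulfur by a peracid. The sulfide is `C1CC[S:2]C1`, tetrahydrothiophene: a saturated five-membered ring of four carbons and one sulfur, S2. A methylene carbon stands on each side of S2, and the ring carries no substituent. As drawn, S2 has two carbon neighbours and no oxygen. The peracid is `C[C:8](=[O:4])[O:7][OH:9]`, peracetic acid, and it is a short open chain. A methyl group stands on the carbonyl carbon C8, which bears O4 by a double bond and O7 by a single bond. O7 is joined to O9, and O9 carries H9 at the end of the chain. Both molecules are neutral as drawn, with no formal charge on any atom. O9 is the atom that changes partners: it gives up O7 and H9, and S2-O9 forms as its new bond. H9 ends on O4, the carbonyl oxygen of the peracid, through the new H9-O4 bond. At the carbon, C8-O4 drops to a single bond and O7-C8 rises to a double bond, in the same step. In `[O:9]=[S:2]1CCCC1`, the sulfoxide, S2 now bears O9, drawn with a double bond, in the same five-membered ring. In `C[C:8](=[O:7])[OH:4]`, acetic acid, O4 now bears the former H9, and O7 is the carbonyl oxygen on C8. Counted from the separated molecules: electronic energies, gas phase, geometries from B3LYP-D3(BJ)/def2-SVP throughout. This step's barrier reads 7.0 kcal/mol at B3LYP/def2-SVP and 2.8 kcal/mol at B3LYP-D3(BJ)/def2-SVP, a move by -4.2 kcal/mol. Of its class 56 steps are computed alike: for them that move has a median of -3.8 kcal/mol, and eight of ten lie between -5.6 kcal/mol and -3.2 kcal/mol: this step lies inside that span. Add the class's median to a barrier at B3LYP/def2-SVP: in eight of ten or more of these steps the sum lay within 1.8 kcal/mol of the barrier at B3LYP-D3(BJ)/def2-SVP; on a next step of the class allow for as much. On this step itself 7.0 kcal/mol with the median added gives 3.2 kcal/mol, 0.4 kcal/mol from the 2.8 kcal/mol at B3LYP-D3(BJ)/def2-SVP: within that allowance.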